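What is the barrier of this step in each of two kinds of calculation, and what allowance goes with a next step of its class?

Start with the groups on the reacting atoms, in the step as drawn: `C[CH2:3][C@H:4](CCC#N)[N+:9](C)(C)[O-:2]>>C/[CH:3]=[CH:4]\CCC#N.C[N:9](C)[OH:2]`. The step drawn here, read from left to right, is a Cope elimination. C4 is a stereocentre carrying one hydrogen, N9 and a two-carbon chain that ends in the cyano group. N9 bears two methyl groups and O2, with a formal positive charge on N9 and a formal negative charge on O2. The reactant is an amine oxide. Next to C4 stands C3, a methylene carbon that carries a methyl group and H3. Three drawn bonds change: H3-O2 forms, H3-C3 breaks and C4-N9 breaks, all in the same step. C3-C4 rises to a double bond. In the alkene, C3 now bears the methyl group and one hydrogen, C4 the cyano chain and one hydrogen, with the two carbon groups cis as drawn. The second product is a neutral hydroxylamine in which O2 now bears the former H3.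

Barriers from the reactant at its lowest located minimum, in electronic energy, in the gas phase, on geometries optimised at B3LYP-D3(BJ)/def2-SVP. Between B3LYP-D3(BJ)/def2-SVP and B3LYP-D3(BJ)/def2-TZVP this step's barrier moves by +3.5 kcal/mol: from 18.4 kcal/mol to 21.9 kcal/mol. In its class the 81 steps computed alike have a median move of +2.8 kcal/mol; eight of ten moves range from +1.5 kcal/mol to +3.7 kcal/mol: this step lies inside that span. The class's median added to the barrier at B3LYP-D3(BJ)/def2-SVP estimates the barrier at B3LYP-D3(BJ)/def2-TZVP for a next step computed alike, 1.3 kcal/mol being the allowance: eight of ten or more of the counted steps lay inside. Before anything is added, this step's two barriers stand 3.5 kcal/mol apart; counting the median in, the sum is 21.2 kcal/mol, the distance 0.7 kcal/mol: within the allowance. This step is itself among the 81 steps counted. This step's barrier is better taken from ωB97M-V/def2-TZVP, which on the same geometries gives 29.6 kcal/mol.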